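I start with the ring of six atoms in which the bonds change. Four of them come from the diene `c1ccc([C:8]([CH:4]=[CH2:3])=[CH2:2])cc1`: C2, C8, C4 and C3, in that sequence along the chain. Two come from the alkyne `N#C[C:7]#[CH:5]`: C5 and C7. The phenyl group sits on C8. The cyano group sits on C7. C5 carries a hydrogen. C2 and C3 are the two methylene ends of the diene.

Now the fork. Each methylene end must find one alkyne carbon, and there are two ways to pair them. I write down the para path: `c1ccc([C:8]([CH:4]=[CH2:3])=[CH2:2])cc1.N#C[C:7]#[CH:5]>>N#C[C:7]1=[CH:5][CH2:2][C:8](c2ccccc2)=[CH:4][CH2:3]1`. Here C3-C7 forms and C2-C5 forms. In the six-membered product ring, C8 stands across from C7. I write down the meta path: `c1ccc([C:8]([CH:4]=[CH2:3])=[CH2:2])cc1.N#C[C:7]#[CH:5]>>N#C[C:7]1=[CH:5][CH2:3][CH:4]=[C:8](c2ccccc2)[CH2:2]1`. Here C3-C5 forms and C2-C7 forms. In this product ring, C2 stands between C7 and C8.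

The remaining changes are drawn alike on the two paths. C4-C8 rises to a double bond. C3-C4 drops to a single bond. C8-C2 drops to a single bond. C5-C7 goes from triple to double in the drawing. Every ring atom stays bonded to its old neighbours. The phenyl group stays on C8 and the cyano group stays on C7.

That fixes what I must ask. How far apart are the new partners at each saddle point? What barrier does each path show? Can a winner be named at all? What tells the two transition states apart? I take these questions in turn.

I fix my terms now. Bond orders are Wiberg bond orders in the IAO basis and charges are IAO charges, at B3LYP-D3(BJ)/def2-SVP.

I take the para path and look at its two new bonds. C3-C7 at the para transition state, 2.65 Å, is longer than C2-C5, 2.08 Å. Which of the two has come further? At the para transition state, C3-C7 is less advanced than C2-C5.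

Now the meta path, with C3-C5 and C2-C7 as its new bonds. C2-C7 at the meta transition state, 2.49 Å, is longer than C3-C5, 2.16 Å.

Where do the saddle points stand on their paths? The transition state is early in both paths.

Next come the heights, and I need the convention for them. The level is ωB97M-V/def2-TZVP//B3LYP-D3(BJ)/def2-SVP in the gas phase, the energies are given in electronic energy and a barrier is counted from the separated molecules, unless something else is named. Both paths start from the same two molecules. In the calculation, the barrier in electronic energy above the separated molecules at ωB97M-V/def2-TZVP//B3LYP-D3(BJ)/def2-SVP in the gas phase on the meta path, 18.3 kcal/mol, and that on the para path, 18.5 kcal/mol, are about the same.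

How wide is the gap? The barrier in electronic energy above the separated molecules at ωB97M-V/def2-TZVP//B3LYP-D3(BJ)/def2-SVP in the gas phase of the para path and that of the meta path lie 0.2 kcal/mol apart, which counts as about the same. Now I commit to the verdict. The meta path and the para path lie too close to name a winner.

What sets the two transition states apart? I go one question at a time. I check the methylene ends of the diene. The two paths are about the same in the charge on C3 and the charge on C2, all at the transition state.

The alkyne carbons are next. The calculation has C5 with a charge of -0.14 e at the para transition state and C7 with a charge of -0.09 e. The other saddle point has C5 with a charge of -0.14 e at the meta transition state and C7 with a charge of -0.08 e.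

And the two products? They differ in where C8 stands relative to C7. The reaction energy in electronic energy between the separate, relaxed molecules of the two sides at ωB97M-V/def2-TZVP//B3LYP-D3(BJ)/def2-SVP in the gas phase on the meta path, -69.3 kcal/mol, and that on the para path, -69.3 kcal/mol, are about the same.

One pair of barriers remains. The barrier in electronic energy above the separated molecules at B3LYP-D3(BJ)/def2-SVP in the gas phase on the para path, 10.9 kcal/mol, is lower than that on the meta path, 12.2 kcal/mol.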